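Start at the reactant end, with the two molecules as drawn and every bond in its place. The whole reaction is `[CH:2]#[N+:6][O-:3].CN(C)[C:1]#[C:7]C>>CN(C)[c:1]1[o:3][n:6][cH:2][c:7]1C`. As drawn, from left to right, this step is a 1,3-dipolar cycloaddition of a nitrile oxide to an alkyne.

On the left stands `[CH:2]#[N+:6][O-:3]`, a nitrile oxide: C2 carries a single hydrogen and a triple bond to N6, N6 carries the positive formal charge, and O3 carries the negative one. Its partner `C[C:7]#[C:1]N(C)C` is an alkyne. C1 and C7 are the two alkyne carbons; C1 bears the dimethylamino group and C7 bears a methyl group.

As a synthetic chemist I read the drawing like this: two ends on one molecule, two ends on the other. C2 and O3 are the ends of the three-atom unit, and C1 and C7 are the ends of the triple bond. Two new bonds form, C2-C7 and O3-C1. All the atoms of both partners end up in `Cc1cnoc1N(C)C`. That product is a five-membered ring with a methyl group and a dimethylamino group on neighbouring carbons, and its oxygen and nitrogen sit next to each other.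

The drawing alone leaves two things open for anyone planning this reaction: where the transition state lies, and how the two new bonds share out the work. Putting numbers on the path takes two conventions. Unless something else is named, barriers are counted from the complex of the two partners and given in electronic energy, in the gas phase, at B3LYP-D3(BJ)/def2-SVP. By bond order is meant the Wiberg bond order in the IAO basis, by charge the IAO charge.

The atoms to watch are C2 and C7 on one side, O3 and C1 on the other. In the calculation, once 1% of the stretch of the path in which the bonds change lies behind, the electronic energy at B3LYP-D3(BJ)/def2-SVP in the gas phase has come to 8.9 kcal/mol above the complex of the two partners; C2-C7 measures 2.37 Å (bond order 0.12), O3-C1 measures 3.35 Å (0.03).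

Where does the transition state lie? The transition state is reached at 13% of the stretch of the path in which the bonds change. The two forming bonds have made 17% of their change in bond order at the transition state, on average: by that measure (under 40% early, over 60% late) it is early; where it lies on the way, in per cent of the stretch, is another measure. The calculation gives this transition state a barrier of 11.7 kcal/mol above the complex of the two partners, in electronic energy at B3LYP-D3(BJ)/def2-SVP in the gas phase. The same structure carries a barrier of 16.3 kcal/mol above the complex of the two partners, in electronic energy at ωB97M-V/def2-TZVP//B3LYP-D3(BJ)/def2-SVP in the gas phase. The path runs in one stage.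

Now read C2-C7 and O3-C1 once more. Here, once 24% of the stretch of the path in which the bonds change lies behind, the electronic energy at B3LYP-D3(BJ)/def2-SVP in the gas phase has come to 6.6 kcal/mol above the complex of the two partners; C2-C7 measures 1.75 Å (bond order 0.70), O3-C1 measures 3.19 Å (0.15). The point at 24% of that stretch is not the path's end: its energy stands 84.0 kcal/mol above the minimum at the product end of the path. For the step as a whole there is a reaction energy that comes to -77.4 kcal/mol between the minima at the two ends of the path, in electronic energy at B3LYP-D3(BJ)/def2-SVP in the gas phase.

Do C2-C7 and O3-C1 change together, or one after the other? Along the path O3-C1 lags behind C2-C7. C2-C7 reaches half of its change at 22% of the stretch of the path in which the bonds change, and O3-C1 reaches half of its change at 78% of that stretch.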